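`C[S@:5](=[O:8])[CH2:1][CH2:6]CCl>>C[S:5][OH:8].ClC[CH:6]=[CH2:1]`

`C[S@:5](=[O:8])[CH2:1][CH2:6]C(F)(F)F>>C[S:5][OH:8].FC(F)(F)[CH:6]=[CH2:1]`

The two reactions shown share their class: either one, taken from left to right as drawn, is a sulfoxide syn elimination.

One group tells the two structures apart: the 3-chloropropyl member carries a chloromethyl group on C6, and the 3,3,3-trifluoropropyl member carries a trifluoromethyl group there. The left-hand side of each reaction holds one molecule, a methyl sulfoxide. Its sulfur, S5, bears O8 and a carbon chain joined through C1, with C6 next along the chain and H6 on C6. The right-hand side holds two molecules. One is methanesulfenic acid, with the former H6 now on O8, and both members give it. The other is an alkene with C1 as its methylene end and C6 as its inner carbon. The O8-H6 bond is new. The C6-H6 and C1-S5 bonds are gone, S5-O8 drops to a single bond, and C6-C1 rises to a double bond. On both sides the changed group sits directly on C6, one of the atoms whose bonds change.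

Structures are not part of the comparison: reactants and products are the gas-phase ones in both media; lower means further towards the negative; at 1.0 kcal/mol or less apart, two reaction energies are too close to call; a reaction energy is, for both members, the difference between the separate, relaxed molecules of the two sides, left-hand side subtracted from right-hand side; the level B3LYP-D3(BJ)/def2-SVP and electronic energy are common to the four reaction energies.

Taken in the gas phase, the reaction energy is 14.0 kcal/mol in the 3-chloropropyl member's case and 14.9 kcal/mol in the 3,3,3-trifluoropropyl member's; neither is named as the lower, since 0.9 kcal/mol is too close to call.

In a conductor-like polarizable continuum model of acetonitrile the reaction energy of the 3-chloropropyl member is 14.8 kcal/mol and that of the 3,3,3-trifluoropropyl member 16.5 kcal/mol: the 3-chloropropyl member is lower in reaction energy by 1.7 kcal/mol.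

The 3,3,3-trifluoropropyl member's reaction energy less the 3-chloropropyl member's equals the energy of an exchange on paper, in which the 3,3,3-trifluoropropyl member's reaction runs forwards and the 3-chloropropyl member's backwards.

On going from the gas phase to the conductor-like model of acetonitrile the reaction energy of the 3-chloropropyl member shifts by +0.8 kcal/mol, the one of the 3,3,3-trifluoropropyl member by +1.6 kcal/mol; the difference between the two changes by 0.8 kcal/mol, from +0.9 kcal/mol to +1.7 kcal/mol.

For 80 counted pairs from 76 reactions of the class, by size, reaction energies shift by 0.8 kcal/mol in the median and differences change by 0.9 kcal/mol; eight in ten differences change by no more than 1.9 kcal/mol; ranking is possible in the gas phase for 46 pairs: in the conductor-like model of acetonitrile the ranking comes out the same in 37, opposite in none, too close to call in 9; the pairs counted for the class include this pair.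

Given a further pair from this class, take the difference as it stands in the gas phase and use that value in the conductor-like model of acetonitrile: eight pairs out of ten stay within 1.9 kcal/mol; in 37 of the 46 ranked pairs the lower member stays the same; in this class one reaction energy alone shifts no more than a difference changes: 0.8 kcal/mol against 0.9 kcal/mol in the median; what is measured is the change of medium, not the error of the continuum model.

In this pair the difference changes by 0.8 kcal/mol, within the rule's 1.9 kcal/mol; no ranking can be given in the gas phase; in the conductor-like model of acetonitrile the 3-chloropropyl member is the lower.

How often such an estimate holds was counted on some computed cases of the class; for further cases it may hold less often.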